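In the imine of `[BH3-:7][NH3+:1].CC(C)/[CH:5]=[N:6]/C>>[BH2:7][NH2:1].CC(C)[CH2:5][NH:6]C`, an isopropyl group and one hydrogen sit on C5, and a methyl group sits on N6. As drawn, from left to right, this step is a transfer of two hydrogens from an amine borane to an imine. The imine `C/[N:6]=[CH:5]/C(C)C` joins C5 and N6 by a double bond. The amine borane `[BH3-:7][NH3+:1]` joins B7 and N1 by a single bond, with three hydrogens on each atom, a negative formal charge on B7 and a positive one on N1. H1 passes from N1 to N6: H1-N1 breaks and H1-N6 forms. H7 passes from B7 to C5: B7-H7 breaks and H7-C5 forms. C5-N6 drops to a single bond in `C[NH:6][CH2:5]C(C)C`, where C5 bears two hydrogens and N6 one. In `[BH2:7][NH2:1]`, B7 and N1 each bear two hydrogens and no formal charge. Every structure stays as optimised in the gas phase; a solvent model changes the energy alone; barriers are heights above the separated molecules; the level is B3LYP-D3(BJ)/def2-SVP throughout, and the kind of energy is electronic. The barrier of this step is 4.7 kcal/mol in the gas phase, 10.2 kcal/mol in a conductor-like polarizable continuum model of toluene: the change of medium shifts the barrier by +5.5 kcal/mol. With 117 steps of this class counted, the barrier shifts by a median of +5.2 kcal/mol, in eight of ten steps by +3.7 kcal/mol to +6.1 kcal/mol; this step is one of the counted; it lies within that span. Where a further step of this class comes in, to get the barrier in the conductor-like model of toluene, add 5.2 kcal/mol to the one in the gas phase; the margin on that is 1.5 kcal/mol, the farthest that the span runs from its median; the margin speaks of the shift alone and leaves open whether the continuum model is right. For the step at hand, 4.7 kcal/mol plus 5.2 kcal/mol gives 9.9 kcal/mol; in the conductor-like model of toluene the calculation finds 10.2 kcal/mol, so that 0.3 kcal/mol lies between the two, inside the margin; the barrier in the gas phase, left as it is, lies 5.5 kcal/mol from the value computed in the conductor-like model of toluene. This step's gas-phase barrier is better taken from ωB97M-V/def2-TZVP, which on the same geometries gives 11.8 kcal/mol.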